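The diene `CC(=O)O/[CH:1]=[CH:8]/[CH:3]=[CH2:7]` carries an acetoxy group, bonded through oxygen, on its terminal carbon C1. The other terminus, C7, is a methylene end, and C8 and C3 lie between the two termini. The alkene `NC(=O)[CH:2]=[CH2:5]` carries an amide on C2, and its other carbon, C5, is a methylene end. Each diene terminus must bond to one alkene carbon, and at the transition state the reacting atoms form a ring of six atoms, with the amide carbonyl s-cis to the C2-C5 double bond on every path. Two pairings are possible. In the ortho pairing C7-C5 and C1-C2 form, and the acetoxy and amide groups then stand on neighbouring ring carbons. In the meta pairing C7-C2 and C1-C5 form, and C5 then stands between the two carbons bearing these groups. In both pairings C7-C3, C8-C1 and C2-C5 each drop to a single bond, and C3-C8 rises to a double bond. Each pairing has an endo and an exo path. The endo ortho path leads to `CC(=O)O[C@H]1C=CCC[C@H]1C(N)=O`, the exo meta path to `CC(=O)O[C@@H]1C=CC[C@@H](C(N)=O)C1`, the endo meta path to `CC(=O)O[C@@H]1C=CC[C@H](C(N)=O)C1` and the exo ortho path to `CC(=O)O[C@H]1C=CCC[C@@H]1C(N)=O`.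

The forecaster reasoned that the acetoxy group on C1 would push electron density onto C7. It reasoned that the carbon remote from the amide would be the electrophilic end of the alkene. The forecaster thought that the ortho pairing would join these two ends and that the meta pairing would sit noticeably higher. Overlap between the amide carbonyl and the diene should lower each endo path by a smaller gap than the one between the pairings. The forecaster expected that the barriers would rise in the order endo ortho, exo ortho, endo meta, exo meta.

Unless something else is named, an energy here is an electronic energy at ωB97M-V/def2-TZVP on geometries from B3LYP-D3(BJ)/def2-SVP in the gas phase, and a barrier is counted from the separated molecules. The blind forecast that the barriers would rise in the order the endo ortho path, the exo ortho path, the endo meta path and the exo meta path holds as far as the calculation tells them apart: in rising order of the barrier in electronic energy above the separated molecules at ωB97M-V/def2-TZVP//B3LYP-D3(BJ)/def2-SVP in the gas phase: the endo ortho path, 14.0 kcal/mol; the endo meta path, 16.4 kcal/mol, and the exo ortho path, 17.3 kcal/mol, about the same; the exo meta path, 19.0 kcal/mol.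

The endo ortho path is favoured over the endo meta path, of the paths computed. Within this endo pair, the barrier in electronic energy above the separated molecules at ωB97M-V/def2-TZVP//B3LYP-D3(BJ)/def2-SVP in the gas phase of the endo meta path lies 2.4 kcal/mol above that of the endo ortho path.

What do the four saddle points look like? The bond orders are of Wiberg's kind, in the IAO basis, at B3LYP-D3(BJ)/def2-SVP. Take the endo ortho path: C7-C5 at the transition state of the endo ortho path, 2.08 Å, is shorter than C1-C2, 2.48 Å. Here C7-C5 stands at 45% of its change in bond order at the transition state of the endo ortho path, and C1-C2 stands at 25% of its change in bond order. Put as a fact of this structure, at the transition state of the endo ortho path, C1-C2 is less advanced than C7-C5.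

The exo meta path is the next to examine: C7-C2 at the transition state of the exo meta path, 2.36 Å, is longer than C1-C5, 2.14 Å. At this saddle point C7-C2 stands at 30% of its change in bond order at the transition state of the exo meta path, and C1-C5 stands at 40% of its change in bond order.

Then the endo meta path: C1-C5 at the transition state of the endo meta path, 2.16 Å, is shorter than C7-C2, 2.32 Å. In this structure C7-C2 stands at 31% of its change in bond order at the transition state of the endo meta path, and C1-C5 stands at 38% of its change in bond order.

There remains the exo ortho path: C7-C5 at the transition state of the exo ortho path, 2.11 Å, is shorter than C1-C2, 2.44 Å. Its bond orders complete the set: C7-C5 stands at 42% of its change in bond order at the transition state of the exo ortho path, and C1-C2 stands at 26% of its change in bond order. The transition state is early in all four paths.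

Each path ends in a six-membered ring. Ring closure brings a reaction energy on the endo ortho path of -46.9 kcal/mol in electronic energy between the separate, relaxed molecules of the two sides at ωB97M-V/def2-TZVP//B3LYP-D3(BJ)/def2-SVP in the gas phase. Next comes a reaction energy on the exo meta path of -48.3 kcal/mol in electronic energy between the separate, relaxed molecules of the two sides at ωB97M-V/def2-TZVP//B3LYP-D3(BJ)/def2-SVP in the gas phase. Then there is a reaction energy on the endo meta path of -47.9 kcal/mol in electronic energy between the separate, relaxed molecules of the two sides at ωB97M-V/def2-TZVP//B3LYP-D3(BJ)/def2-SVP in the gas phase. Alongside these stands a reaction energy on the exo ortho path of -49.9 kcal/mol in electronic energy between the separate, relaxed molecules of the two sides at ωB97M-V/def2-TZVP//B3LYP-D3(BJ)/def2-SVP in the gas phase. Does the reaction energy go along with the barrier here?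

Among the four paths, in two of the three pairs that differ in both, the lower barrier in electronic energy above the separated molecules at ωB97M-V/def2-TZVP//B3LYP-D3(BJ)/def2-SVP in the gas phase goes with the higher reaction energy between the separate, relaxed molecules of the two sides, in the other one with the lower: the two do not go one way together; in two further pairs the barrier differs though the reaction energy does not.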